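`c1(c2ccc(F)cc2nc(n1)N/C([NH:3][C@@H:7]1[CH2:4][CH2:2][CH2:6][C@H:1]([CH2:8]1)[N:5](C)C)=N\[H])C`

A guanidine arm carrying a fluorinated methylquinazoline is attached at C7 through N3, and a dimethylamino group is attached at C1 through N5, with C8 bonded to both of these ring carbons.

`c1(c2ccc(F)cc2nc(n1)N/C([NH:3][C@@H:7]1[CH2:4][CH2:2][CH2:6][C@H:1]([CH2:8]1)[N:5](C)C)=N\[H])C`

The moving part is the ring C7-C4-C2-C6-C1-C8, and the arm and the amine ride on it. No bond forms or breaks: this is a cyclohexane ring leaving its chair. N3 on C7 is axial and N5 on C1 is equatorial in the starting chair. A chair with an axial group need not be the lower of the ring's two chairs.

The forecaster noted that the nitrogen groups on C7 and C1 lay on opposite faces of the ring and took plain cyclohexane as the reference for both the crest and the twist-boat. The axial nitrogen on C7 was judged to press on the axial hydrogens across the ring, but nitrogen was small and the long arm could point outward, so this penalty was thought to be minor. That strain still lifted the starting chair, and the crest and the product were therefore expected to come down a little relative to the parent ring. In the twist form, N3 was expected to slip into a flanking, pseudo-equatorial place while the dimethylamino group kept an open position, with little new crowding for opposite-face substituents. The flat arm was taken to follow along, keeping its internal hydrogen bond to the ring nitrogen, and one of its remaining hydrogens on nitrogen was thought able to lean toward N5 for a small extra gain in the gas phase. The forecast was therefore a barrier slightly below the parent value and an uphill product slightly below the parent's.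

The neural network potential OrbMol v2 gave energies and coordinates. The calculation treats the whole molecule, arm included, and follows the ring atoms from C7 round to C8. The two minima are a chair and a twist-boat. Energies are gas-phase electronic energy, measured from the starting minimum, unless noted. The step requires a barrier of 11.0 kcal/mol in electronic energy. The barrier belongs to a single starting conformer. Thermal corrections give a free energy barrier of 10.9 kcal/mol at 298 K (low modes after Grimme). The guess for the barrier in electronic energy, 9.8 kcal/mol, proved 1.2 kcal/mol too low. The second minimum sits 4.6 kcal/mol above the first in electronic energy. The twist-boat then faces a barrier of 6.4 kcal/mol in electronic energy for the way back. In free energy at 298 K, the end minus the start is 4.5 kcal/mol. For end minus start in electronic energy the guess, 4.6 kcal/mol, equals what was computed. The potential imitates ωB97M-V/def2-TZVPD. The total pucker of the ring is 0.57 Å in the chair, 0.59 Å at the transition state and 0.79 Å in the twist-boat. The opposite chair lies beyond this step and was not calculated.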